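Study notes on one step, drawn as `COC(=O)C[C:6]#[N+:7][S-:4].c1csc([CH:8]=[CH2:3])n1>>COC(=O)C[C:6]1=[N:7][S:4][CH2:3][C@@H:8]1c1nccs1`.

The forecaster reasoned from the first look that the left-hand molecule should be a fragile dipole, high in energy. The step drawn here, read from left to right, is a 1,3-dipolar cycloaddition of a nitrile sulfide to an alkene. Partner A is `COC(=O)C[C:6]#[N+:7][S-:4]`, which bears S4, C6 and N7, and partner B is `[CH2:3]=[CH:8]c1nccs1`, which bears C3 and C8.

First I read the drawing. S4 is the end atom of the dipole and is bonded to N7, and N7 is bonded to C6. C6 carries the ester-bearing methylene. On the other side, C8 carries the thiazole ring and is doubly bonded to C3, the bare methylene end of the alkene. C6-C8 and S4-C3 are the two new bonds. The product is a five-membered ring with the thiazole ring as a substituent and the ester side chain still in place.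

Now the reasoning that came before any calculation. The forecaster reasoned that a small orbital gap between dipole and alkene should ease the electronic part of the barrier. It thought the thiazole ring on C8 would extend conjugation and lower the alkene orbitals further. The entropic cost of bringing two molecules together should push the other way in a free-energy count. The forecaster weighed these effects and settled on one figure for the barrier.

For the geometry, the forecaster argued that sulfur is large and soft, so a sulfur-carbon bond at the saddle point should sit at a longer separation than a carbon-carbon bond formed to the same degree. It settled on one distance for each new bond on that ground. The forecaster expected a strongly exergonic step that makes two sigma bonds, so it judged that the saddle point should lie closer to the reactants than to the ring, and it called the step early.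

Now the calculation, and the convention comes first: unless something else is named, an energy here is a free energy (low modes after Grimme, 1 atm) at B3LYP-D3(BJ)/def2-TZVP on geometries from B3LYP-D3(BJ)/def2-SVP in the gas phase, and a barrier is counted from the separated molecules. Along the path the bonds change in one stage, and the saddle point between the two ends has a single imaginary frequency of 371i cm-1.

The energy balance of the whole step is a reaction energy in free energy (low modes after Grimme, 1 atm) between the separate, relaxed molecules of the two sides at B3LYP-D3(BJ)/def2-TZVP//B3LYP-D3(BJ)/def2-SVP in the gas phase that comes to -22.4 kcal/mol. The climb on the way there comes out as a barrier of 16.7 kcal/mol in free energy (low modes after Grimme, 1 atm) above the separated molecules at B3LYP-D3(BJ)/def2-TZVP//B3LYP-D3(BJ)/def2-SVP in the gas phase. The blind forecast of 21.0 kcal/mol for the barrier in free energy (low modes after Grimme, 1 atm) above the separated molecules at B3LYP-D3(BJ)/def2-TZVP//B3LYP-D3(BJ)/def2-SVP in the gas phase lies 4.3 kcal/mol over the calculated value.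

Next, what each partner pays at the saddle point. The electronic distortion energy of partner A at B3LYP-D3(BJ)/def2-SVP in the gas phase, 16.2 kcal/mol, is larger than that of partner B, 5.7 kcal/mol. Set against those two costs is an electronic interaction energy of -25.2 kcal/mol between the two distorted partners at the transition state at B3LYP-D3(BJ)/def2-SVP in the gas phase.

Turning to the frontier orbitals, the gap from the HOMO of partner A to the LUMO of partner B at B3LYP-D3(BJ)/def2-SVP, 4.2 eV, is smaller than the gap from the HOMO of partner B to the LUMO of partner A at B3LYP-D3(BJ)/def2-SVP, 5.8 eV. For everything on electron distribution and bond change from here on, bond orders are Wiberg bond orders in the IAO basis and charges are IAO charges, at B3LYP-D3(BJ)/def2-SVP. Partner A has given up 0.10 e of charge at the transition state, and partner B has taken up 0.10 e of charge at the transition state. At the dipole's sulfur end the path starts with S4 with a charge of -0.12 e at the reactant end of the path and reaches S4 with a charge of 0.06 e at the transition state.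

On to the geometry of the new bonds. The optimised saddle point has C6-C8 measuring 2.27 Å. The forecast of 2.25 Å for C6-C8 is 0.02 Å shorter than the calculated value and counts as a hit.

On the sulfur side the same structure shows S4-C3 measuring 2.56 Å. The forecast of 2.55 Å for S4-C3 is 0.01 Å shorter than the calculated value and counts as a hit. The path finishes with C6-C8 measuring 1.54 Å at the product end of the path and S4-C3 measuring 1.85 Å.

How far have the bonds come at the saddle point? In bond order the structure has C6-C8 with a bond order of 0.27 at the transition state and S4-C3 with a bond order of 0.35. The two old multiple bonds stand at C6-N7 with a bond order of 2.19 and C8-C3 with a bond order of 1.54. As for progress, C6-C8 has covered 28% of the way to its product bond order, and S4-C3 has covered 34% of the way to its product bond order. On average the two forming bonds stand at 31% of their change in bond order, with a synchronicity of 0.89 at the transition state. The blind forecast that the transition state would be early holds: the saddle point is early. This step's reaction energy is better taken from ωB97M-V/def2-TZVP, which on the same geometries gives -34.5 kcal/mol in free energy.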